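The azine `C[c:5]1[n:11][n:2][cH:3][n:4][n:1]1` carries a methyl group on C5 and a hydrogen on C3, and the alkyne `C[Si](C)(C)[C:6]#[CH:8]` carries a trimethylsilyl group on C6 and a hydrogen on C8. The product side holds one molecule, `C[Si](C)(C)[C:6]1=[CH:8][C@@H:3]2[N:2]=[N:11][C@@:5]1(C)[N:1]=[N:4]2`. As drawn, from left to right, this step is a Diels-Alder reaction of an azine with an alkyne.

The azine is a six-membered ring of four nitrogen atoms and two carbon atoms. Two nitrogens separate C5 from C3 along each way round that ring: N1 and N4 along one, N11 and N2 along the other. C6-C8 is the triple bond of the alkyne, and the product has a double bond between these two atoms. Two bonds form, and none is drawn as breaking. C5-C6 joins the methyl-bearing ring carbon to the silicon-bearing alkyne carbon, and C3-C8 joins the two carbons that bear hydrogen. Within the former ring, C5-N1, N4-C3, C5-N11 and N2-C3 each drop to a single bond, while N1-N4 and N11-N2 each rise to a double bond. The product is a bicycle: C3 and C5 are its bridgeheads, and three bridges of two atoms each link them, namely C8 with C6, N2 with N11 and N4 with N1. Each bridge holds one double bond. C5 and C3 are both drawn as stereocentres.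

Everything here is at B3LYP-D3(BJ)/def2-SVP in the gas phase, the geometries and harmonic frequencies too; the class is one in which two molecules become one; for both reaction energies the reactant side's energy is taken off the product side's: a difference between the separate, relaxed molecules of the two sides. In electronic energy the reaction energy is -35.8 kcal/mol, with zero-point energy -32.2 kcal/mol: this step's correction comes to +3.6 kcal/mol. Every vibration keeps some energy even at absolute zero, its zero-point energy, and the correction is the change of that energy; two molecules end as one, so free motion has turned into further vibrations, and the product side holds more zero-point energy. Leaving the class aside and counting all 30,156 computed steps in which two molecules become one, none larger than 28 non-hydrogen atoms, the median correction is +4.5 kcal/mol, four in five from +3.4 kcal/mol to +5.6 kcal/mol; where no class is known, the rule by the count of molecules serves: add 4.5 kcal/mol to the electronic reaction energy and keep a margin of 1.1 kcal/mol. That margin comes from the classes counted, most of them cycloadditions, and holds less often outside them. Counting this class alone, 182 steps give a median correction of +3.5 kcal/mol, four in five between +3.0 kcal/mol and +3.9 kcal/mol; this step's own correction lies inside that range. To estimate the reaction energy with zero-point energy of a further step of this class, add 3.5 kcal/mol to its electronic reaction energy and allow a margin of 0.5 kcal/mol, that range's farthest reach from its median, which covers at least four in five of the counted steps; such a margin covers the correction alone and says nothing of how accurate either reaction energy is. Here the rule by the count of molecules yields -31.3 kcal/mol and the calculation -32.2 kcal/mol: a gap of 0.9 kcal/mol, inside that rule's margin of 1.1 kcal/mol. With the class known, -35.8 kcal/mol plus 3.5 kcal/mol comes to -32.3 kcal/mol, which leaves 0.1 kcal/mol to the computed -32.2 kcal/mol, inside the class's margin of 0.5 kcal/mol; here the class's rule comes nearer.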